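Question: for the step `C[C:9](=[O:6])/[CH:2]=[C:5](/c1ccncc1)[CH3:1]>>C/[C:9]([OH:6])=[CH:2]/[C:5](c1ccncc1)=[CH2:1]`, how high is the barrier and what does the transition state look like?

What the forecaster could see were the two structures, the bonds that change, the level, the medium and what was asked; what it could not see was any number of the calculation. The structures are plain to read. In the reactant, C5 carries a pyridine ring and the methyl carbon C1, and a double bond joins C5 to C2. C2 is bonded to the carbonyl carbon C9, which bears O6 and a second methyl group. C1 and C9 stand on the same side of the double bond between C5 and C2. H1 is one of the hydrogens on C1, and in the product it sits on O6. So H1-C1 breaks and H1-O6 forms. In the same step C1-C5 rises to a double bond, C5-C2 drops to a single bond, C2-C9 rises to a double bond and C9-O6 drops to a single bond.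

As drawn, from left to right, this step is a [1,5] sigmatropic shift of hydrogen from a methyl group, cis to the carbonyl group, to the oxygen of an enone or enal, giving a dienol.

The forecaster reasoned that the oxygen could reach the hydrogen on C1 with no rotation about the double bond. It argued that the barrier would arise from sharing the hydrogen between a carbon and an oxygen. It expected the ring of reacting atoms to be pinched and the pi system to be partly disrupted. The forecaster mistakenly thought that C1 would be activated only by being allylic, whereas the carbonyl group also activates it through the conjugated double bond. It expected the pyridine ring on C5 to lower the barrier somewhat through conjugation with the new double bond at C1. From these points the forecaster inferred a figure for the barrier. For the geometry, the forecaster pictured a roughly symmetric stretching of H1-C1 and H1-O6 and guessed a length for each. It concluded that the transition state would be central.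

Now to the calculation, and to the height of the barrier: unless the sentence names something else, read every energy as electronic energy at ωB97M-V/def2-TZVP on geometries from B3LYP-D3(BJ)/def2-SVP in the gas phase and every barrier as measured from the minimum at the reactant end of the path. What does a surrounding medium do to the climb? Taking the first of two media, going from the gas phase to the SMD (solvation model based on density) continuum model of acetonitrile at B3LYP-D3(BJ)/def2-SVP, in electronic energy, raises the barrier, counted from the reactant at its lowest located minimum, by 1.4 kcal/mol. Taking the second, going from the gas phase to the SMD (solvation model based on density) continuum model of toluene at B3LYP-D3(BJ)/def2-SVP, in electronic energy, moves the barrier, counted from the reactant at its lowest located minimum, by 0.7 kcal/mol: the two values count as about the same. Next comes the choice of functional and basis set. Level after level on the same structures (the saddle point and the minima on both sides, from B3LYP-D3(BJ)/def2-SVP), the barrier in electronic energy above the minimum at the reactant end of the path in the gas phase reads 26.6 kcal/mol at B3LYP-D3(BJ)/def2-SVP, 27.6 kcal/mol at B3LYP-D3(BJ)/def2-TZVP, 25.4 kcal/mol at PBE0-D3(BJ)/def2-TZVP, 29.7 kcal/mol at ωB97X-D/6-311+G(d,p) and 29.2 kcal/mol at ωB97M-V/def2-TZVP. The blind forecast of 37.0 kcal/mol for the barrier in electronic energy above the minimum at the reactant end of the path at ωB97M-V/def2-TZVP//B3LYP-D3(BJ)/def2-SVP in the gas phase proved 7.8 kcal/mol too high. The step as a whole carries a reaction energy of 8.7 kcal/mol at ωB97M-V/def2-TZVP//B3LYP-D3(BJ)/def2-SVP in the gas phase, in electronic energy, between the minima at the two ends of the path.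

The saddle point on this path has a single imaginary frequency of 1782i cm-1. The moving hydrogen begins with H1-C1 measuring 1.09 Å at the reactant end of the path, and the optimised structure at the saddle point has H1-C1 measuring 1.39 Å at the transition state. The forecast of 1.38 Å for H1-C1 proved 0.01 Å too short, which counts as a hit. The oxygen side ends with H1-O6 measuring 0.97 Å at the product end of the path, and the saddle point has H1-O6 measuring 1.24 Å at the transition state. The forecast of 1.22 Å for H1-O6 proved 0.02 Å too short, which counts as a hit.

How far have the bonds come? Bond orders are Wiberg bond orders in the IAO basis and charges are IAO charges, at B3LYP-D3(BJ)/def2-SVP. The two bonds to the moving hydrogen stand at a bond order of 0.42 for H1-O6 at the transition state and a bond order of 0.43 for H1-C1. Along the carbon chain the calculation has a bond order of 1.35 for C1-C5, a bond order of 1.37 for C5-C2 and a bond order of 1.36 for C2-C9. The carbonyl end of the chain shows a bond order of 1.42 for C9-O6. H1-O6 has covered 50% of the way to its product bond order, and H1-C1 has covered 55% of the way to its product bond order. The two forming and breaking bonds have made 53% of their change in bond order on average. H1-C1 and H1-O6 are about equally far along at the transition state, with a synchronicity of 0.96 at the transition state. Of the stretching of the two forming and breaking bonds in the imaginary mode, H1-O6 makes up 53%. The path runs in one stage. The blind forecast that the transition state would be central holds: the saddle point is central.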